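A: Start from the drawing, `[H]/N=[C:8](\N)[C:1](=[O:9])/[C:5](N)=N\O`. The carbonyl carbon C1 carries O9 and sits between two carbons. C8 bears an amino group and an imino nitrogen with a hydrogen on it. C5 bears an amino group and an imino nitrogen with a hydroxyl group on it.

B: And the products?

A: Carbon monoxide, `[O+:9]#[C-:1]`, and the chain `[H]/N=[C:8](N)/[C:5](N)=N\O`. C1-C5 breaks, C1-C8 breaks, and C5-C8 forms. The reacting carbons C1, C5 and C8 make a ring of three atoms at the saddle point.

B: What would one expect from the structures alone?

A: The forecaster reasoned that the two bonds at the carbonyl carbon are unlike and that one should loosen ahead of the other. It thought the hydroxyl group on nitrogen would stabilise a departing C5 fragment better than the plain amidine carbon. It therefore expected C1-C5 to stretch first and C5 then to swing over to C8. The forecaster pictured the new bond C5-C8 changing before C1-C8 gives way, because the amino lone pair on C8 should push out carbon monoxide only once the new bond has some character.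

B: And the shape of the path?

A: The forecaster expected two stages over one saddle, cleavage and then migration. It expected a late transition state with the products close to assembled. For the height, it reasoned that losing carbon monoxide from a ketone should be costly, and that stabilised fragments and a conjugated product should ease it somewhat.

B: Then walk the path. Conventions before anything else.

A: On energies, unless something else is named, an energy here is an electronic energy at B3LYP-D3(BJ)/def2-SVP in the gas phase, and a barrier is counted from the minimum at the reactant end of the path. On bonding, the bond orders are of Wiberg's kind, in the IAO basis.

B: Where do the three carbons stand near the start of the stretch?

A: Look at the two bonds from C1 and at the gap between C5 and C8: 1% into the stretch of the path in which the bonds change, the electronic energy at B3LYP-D3(BJ)/def2-SVP in the gas phase stands at 16.3 kcal/mol above the minimum at the reactant end of the path; C5-C8 is 2.32 Å long (bond order 0.03), C1-C5 is 1.52 Å long (0.91), C1-C8 is 1.57 Å long (0.87).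

B: Next I would look at the top of the profile. Where is it?

A: In the calculation, the transition state comes at 50% of the stretch of the path in which the bonds change. The same three contacts are the thing to inspect there: 50% into the stretch of the path in which the bonds change, the electronic energy at B3LYP-D3(BJ)/def2-SVP in the gas phase stands at 78.5 kcal/mol above the minimum at the reactant end of the path; C5-C8 is 1.94 Å long (bond order 0.39), C1-C5 is 1.47 Å long (0.98), C1-C8 is 2.19 Å long (0.27).

B: How is the transition state to be placed?

A: As to its position, the blind forecast that the transition state would be late does not hold: judged by how far the bond changes have come, the transition state is early.

B: Which of the two old bonds goes when?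

A: Along the path C1-C5 lags behind C1-C8. The midpoint for the laggard is explicit: C1-C5 is half changed at 76% of the stretch of the path in which the bonds change. The forecast that C1-C5 would stretch first does not hold.

B: And the new bond against C1-C8?

A: The blind forecast that C5-C8 would change before C1-C8 along the path is one that the numbers lean against: they put C1-C8 ahead at the transition state, though not by enough on every measure for a firm call.

B: Does the profile divide into separate phases?

A: On that question, the forecast that the path would run in two stages does not hold: the path runs in one stage.

B: That leaves the height.

A: The path's own top corresponds to a barrier of 78.5 kcal/mol in electronic energy above the minimum at the reactant end of the path at B3LYP-D3(BJ)/def2-SVP in the gas phase. A single-point energy on the same geometries yields a barrier of 76.7 kcal/mol in electronic energy above the minimum at the reactant end of the path at ωB97M-V/def2-TZVP//B3LYP-D3(BJ)/def2-SVP in the gas phase.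

B: Set against the estimate made in advance?

A: For the height, the blind forecast of 52.0 kcal/mol for the barrier in electronic energy above the minimum at the reactant end of the path at B3LYP-D3(BJ)/def2-SVP in the gas phase was 26.5 kcal/mol too low.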